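What happens, bond by bond, when `OCO` meets carbon dioxide?

Let us begin with what the drawing shows. In `O[CH2:7][OH:8]` the methylene carbon C7 carries two hydroxyl groups, and the oxygen of one of them is labelled O8. C7 also bears two hydrogens. In `O=[C:4]=[O:2]` the central carbon C4 carries two doubly bonded oxygens, and one of them is labelled O2. The reaction as drawn is `O[CH2:7][OH:8].O=[C:4]=[O:2]>>O=[C:4]([O:2][CH2:7]O)[OH:8]`.

Read the product side atom by atom. C4 keeps one doubly bonded oxygen and now also holds O2 and O8, and O8 is still a hydroxyl group. C7 keeps its other hydroxyl group and is now joined to O2, so O2 bridges C4 and C7.

Comparing the two sides gives the list of changes. The bond C4-O8 forms, the bond C7-O2 forms, and the bond C7-O8 breaks. The bond C4-O2 drops to a single bond. Two bonds form and one breaks, and carbon dioxide ends up inserted into what was the C7-O8 bond. The reacting atoms C4, O8, C7 and O2 form a ring of four atoms at the transition state.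

Before any number, here is what a forecaster expected from these structures alone. The forecaster reasoned that a sigma bond adding across a pi bond through a ring of four heavy atoms would force poor orbital overlap as that bond breaks. It reasoned that the second hydroxyl group on C7 should moderate that penalty by supporting positive character at C7. The forecaster judged that these two effects, weighed against each other, would fix the barrier. It expected C4 to be strongly electrophilic. The approach of O8 to C4 should be cheap, and it should leave negative charge on O2. That charge should make O2 a good nucleophile toward C7. The forecaster expected C4-O8 to form first, well ahead of the other changes. It pictured the cleavage of C7-O8 coupled to the formation of C7-O2 in a later phase, so that the path would run in two stages. The transition state should sit in the middle of the overall motion.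

Now follow the path from the reactant end. Unless something else is named, an energy here is an electronic energy at B3LYP-D3(BJ)/def2-SVP in the gas phase, and a barrier is counted from the complex of the two partners. By bond order is meant the Wiberg bond order in the IAO basis, by charge the IAO charge.

Where does the transition state lie? The transition state lies at 45% of the stretch of the path in which the bonds change. The thing to look at there is the ring of four atoms, and in it the bonds C4-O8, C7-O2 and C7-O8. At 45% of the stretch of the path in which the bonds change the electronic energy at B3LYP-D3(BJ)/def2-SVP in the gas phase is 66.8 kcal/mol above the complex of the two partners, with C4-O8 at 1.48 Å (bond order 0.78), C7-O2 at 2.35 Å (0.20), C7-O8 at 2.21 Å (0.22). Within that ring, at the transition state, C4-O8 is further along than C7-O2, and at the transition state, C7-O2 is less advanced than C7-O8.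

How high is that saddle point? The climb comes out as a barrier of 66.8 kcal/mol in electronic energy above the complex of the two partners at B3LYP-D3(BJ)/def2-SVP in the gas phase. Next to it stands a barrier of 68.2 kcal/mol in electronic energy above the complex of the two partners at ωB97M-V/def2-TZVP//B3LYP-D3(BJ)/def2-SVP in the gas phase. The blind forecast of 42.0 kcal/mol for the barrier in electronic energy above the complex of the two partners at B3LYP-D3(BJ)/def2-SVP in the gas phase came out 24.8 kcal/mol too low.

On the place of the saddle point along the path, the blind forecast that the transition state would be central holds: judged by how far the bond changes have come, the transition state is central.

Do the bonds change together or one after the other? Take the new bond on C4 and the new bond on C7 as the pair to compare. The forecast that C4-O8 would change before C7-O2 along the path holds: along the path C4-O8 changes before C7-O2. The bond that breaks belongs in this account too. Along the path C7-O8 changes before C7-O2, and along the path C4-O8 and C7-O8 change together. The three bonds can be placed on the path one by one: C4-O8 is half changed at 27% of the stretch of the path in which the bonds change, C7-O8 is half changed at 32% of that stretch, and C7-O2 is half changed at 63% of that stretch. So the forecast that C7-O8 would break in a later phase, coupled to the formation of C7-O2, does not hold.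

And the shape of the whole path? The blind forecast that the path would run in two stages does not hold: the path runs in one stage.

Then move on along the path and look again at the same three bonds, C7-O2 above all. At 99% of the stretch of the path in which the bonds change the electronic energy at B3LYP-D3(BJ)/def2-SVP in the gas phase is 19.3 kcal/mol above the complex of the two partners, with C4-O8 at 1.37 Å (bond order 0.99), C7-O2 at 1.65 Å (0.75), C7-O8 at 2.62 Å (0.01). At 99% of that stretch the path is not yet at its end: the energy there lies 13.1 kcal/mol above the minimum at the product end of the path. The calculation gives a reaction energy of 6.2 kcal/mol in electronic energy between the minima at the two ends of the path at B3LYP-D3(BJ)/def2-SVP in the gas phase.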